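`CC(=O)[CH:8]=[N+:4]=[N-:7].Fc1ccc(C[C:9]#[CH:1])cc1`

Start with what sits on the reacting atoms. The diazo carbon C8 carries an acetyl group and one hydrogen, and N7 is the bare terminal atom of the chain C8, N4, N7. On the alkyne, C1 is the end carbon with its hydrogen, and C9 carries a methylene group leading to a para-fluorophenyl ring. The step as drawn is `CC(=O)[CH:8]=[N+:4]=[N-:7].Fc1ccc(C[C:9]#[CH:1])cc1>>CC(=O)[C@H:8]1[N:4]=[N:7][CH:1]=[C:9]1Cc1ccc(F)cc1`. The step drawn here, read from left to right, is a 1,3-dipolar cycloaddition of a diazo compound to an alkyne. Two bonds form, C8-C9 and N7-C1, and they close a five-membered ring with the acetyl group on C8 and the fluorobenzyl group on C9.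

The forecaster reasoned that the acetyl group would withdraw electron density and lower the energy of the dipole orbitals. That should help the diazo unit meet an alkyne only weakly activated by its alkyl substituent. The forecaster expected the step to release energy because two pi bonds give way to two sigma bonds.

Now for the height of the climb. The level is ωB97M-V/def2-TZVP//B3LYP-D3(BJ)/def2-SVP in the gas phase, the energies are given in electronic energy and a barrier is counted from the separated molecules, unless something else is named. The calculation gives a barrier that comes to 16.4 kcal/mol above the separated molecules, in electronic energy at ωB97M-V/def2-TZVP//B3LYP-D3(BJ)/def2-SVP in the gas phase. The blind forecast of 17.0 kcal/mol for the barrier in electronic energy above the separated molecules at ωB97M-V/def2-TZVP//B3LYP-D3(BJ)/def2-SVP in the gas phase proved 0.6 kcal/mol too high, which counts as a hit.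

That number is bare electronic energy, and other kinds of energy can be quoted for the same saddle point. Zero-point energy comes first, with a barrier that comes to 17.7 kcal/mol above the separated molecules, in electronic energy with zero-point energy at ωB97M-V/def2-TZVP//B3LYP-D3(BJ)/def2-SVP in the gas phase. Enthalpy brings a barrier that comes to 17.1 kcal/mol above the separated molecules, in enthalpy at ωB97M-V/def2-TZVP//B3LYP-D3(BJ)/def2-SVP in the gas phase. Free energy comes next, with a barrier that comes to 31.5 kcal/mol above the separated molecules, in free energy (harmonic, 1 atm) at ωB97M-V/def2-TZVP//B3LYP-D3(BJ)/def2-SVP in the gas phase.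

The treatment of low modes after Grimme places each vibration's entropy between that of a harmonic oscillator and that of a free rotor, closer to the rotor the softer the vibration, while zero-point energy and enthalpy stay harmonic. That treatment brings a barrier that comes to 32.0 kcal/mol above the separated molecules, in free energy (low modes after Grimme, 1 atm) at ωB97M-V/def2-TZVP//B3LYP-D3(BJ)/def2-SVP in the gas phase. The change of standard state gives a barrier that comes to 29.6 kcal/mol above the separated molecules, in free energy (harmonic, 1 M) at ωB97M-V/def2-TZVP//B3LYP-D3(BJ)/def2-SVP in the gas phase. With the Grimme treatment it gives a barrier that comes to 30.1 kcal/mol above the separated molecules, in free energy (low modes after Grimme, 1 M) at ωB97M-V/def2-TZVP//B3LYP-D3(BJ)/def2-SVP in the gas phase.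

Now the level of theory. Level after level on the same structures (the saddle point and the minima on both sides, from B3LYP-D3(BJ)/def2-SVP), the barrier in electronic energy above the separated molecules in the gas phase reads 11.0 kcal/mol at B3LYP-D3(BJ)/def2-SVP, 10.5 kcal/mol at PBE0-D3(BJ)/def2-SVP, 16.5 kcal/mol at ωB97X-D/6-311+G(d,p), 14.4 kcal/mol at ωB97X-D/def2-SVP and 16.4 kcal/mol at ωB97M-V/def2-TZVP. One comparison starts from the method of the geometries: from B3LYP-D3(BJ)/def2-SVP to PBE0-D3(BJ)/def2-SVP//B3LYP-D3(BJ)/def2-SVP the barrier, counted from the separated molecules, moves by 0.5 kcal/mol: the two values count as about the same; both barriers are in electronic energy in the gas phase. In a second comparison, from B3LYP-D3(BJ)/def2-SVP to ωB97X-D/def2-SVP//B3LYP-D3(BJ)/def2-SVP the barrier, counted from the separated molecules, rises by 3.4 kcal/mol; both barriers are in electronic energy in the gas phase. In a third, from B3LYP-D3(BJ)/def2-SVP to ωB97X-D/6-311+G(d,p)//B3LYP-D3(BJ)/def2-SVP the barrier, counted from the separated molecules, rises by 5.5 kcal/mol; both barriers are in electronic energy in the gas phase.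

Last comes the medium. For the first solvent, the barrier, counted from the separated molecules, rises by 2.5 kcal/mol on the way from the gas phase into a conductor-like polarizable continuum model of toluene, at B3LYP-D3(BJ)/def2-SVP, in electronic energy, and the barrier, counted from the separated molecules, rises by 2.4 kcal/mol on the way from the gas phase into the SMD (solvation model based on density) continuum model of toluene, at B3LYP-D3(BJ)/def2-SVP, in electronic energy. For the second solvent, the barrier, counted from the separated molecules, rises by 4.5 kcal/mol on the way from the gas phase into a conductor-like polarizable continuum model of acetonitrile, at B3LYP-D3(BJ)/def2-SVP, in electronic energy, and the barrier, counted from the separated molecules, rises by 4.2 kcal/mol on the way from the gas phase into the SMD (solvation model based on density) continuum model of acetonitrile, at B3LYP-D3(BJ)/def2-SVP, in electronic energy.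

Then there is where the step leads. The geometry's own method has a -40.0 kcal/mol reaction energy between the minima at the two ends of the path, in electronic energy at B3LYP-D3(BJ)/def2-SVP in the gas phase. The path closes on a -43.4 kcal/mol reaction energy between the minima at the two ends of the path, in electronic energy at ωB97M-V/def2-TZVP//B3LYP-D3(BJ)/def2-SVP in the gas phase. The two sides give a -51.5 kcal/mol reaction energy between the separate, relaxed molecules of the two sides, in electronic energy at ωB97M-V/def2-TZVP//B3LYP-D3(BJ)/def2-SVP in the gas phase. As to the whole reaction, the blind forecast of -38.0 kcal/mol for the reaction energy in electronic energy between the separate, relaxed molecules of the two sides at ωB97M-V/def2-TZVP//B3LYP-D3(BJ)/def2-SVP in the gas phase proved 13.5 kcal/mol too high.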